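A pyridine ring fused to a pyrazinone ring forms the core of this molecule, and a single bond joins that core to a benzene ring: `[c:8]12[c:5](-[c:7]3[cH:1]c(c(Cl)c[c:4]3[O:2]C)C)[cH:6]cnc1n(c(c(C)[n:10]2)=O)[C@@H](C1CC1)CC`. The ring nitrogen next to the carbonyl of the core bears a carbon that holds an ethyl group and a cyclopropyl ring. The benzene ring bears a methoxy group, a methyl group and a chlorine, with the chlorine opposite C7. The moving part is the bond C5-C7. The motion is the passage of two joined aromatic rings through one plane. Around C5-C7, C8 belongs to a fused ring, C6 bears a hydrogen, C4 bears a methoxy group and C1 bears a hydrogen. Going through the plane brings C8 past C1 and C6 past C4. The origin of both geometries and energies is OrbMol v2 (a neural network potential).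

The forecaster weighed the drawing alone. It noted that C6 carried only the small H6, that C1 carried only H1, and that N10 beside C8 offered a lone pair rather than a hydrogen, which left the methoxy oxygen O2 as the sole real ortho group. It judged the specified passage the kinder of the available routes, as each contact paired a hydrogen with an electron-rich atom, whereas the opposite passage would press oxygen against nitrogen. It still held those contacts to be too short in the plane, with the peri geometry driving H1 into N10 and O2 crowding H6, though weak attraction offset part of that strain and conjugation across the bond gained something. It supposed that the methoxy group stayed near its ring plane, with its methyl pointing away from the core, and bent slightly as the rings passed. It set aside the side chain, the ring methyl and the chlorine as bystanders. From all this it anticipated a twisted minimum somewhat beyond a simple biaryl and a modest barrier.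

The potential stands in for ωB97M-V in def2-TZVPD. The geometry comes first. The angle between the two ring planes reads 0° at the top, against about 55° at the outset and about 55° at the finish. The guess for the twist at the start, 56°, lay about 1° too wide. The torsion angle C8-C5-C7-C4 is 180° at the top. Where C8 passes C1, N10···H1 closes to 1.99 Å at the top. Where C6 passes C4, H6···O2 closes to 1.94 Å at the top. Each of these contacts pairs a hydrogen with a nitrogen or an oxygen. The joining bond and the angle beside it also move along the path. C5-C7 passes from 1.48 Å at the outset to 1.51 Å at the top and to 1.48 Å at the finish. At the outset the angle C5-C7-C4 is 121°, at the top 124°, at the finish 121°. The energies complete the account.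

Counting starts at the first minimum, in gas-phase electronic energy. The route through the plane carries a 9.6 kcal/mol barrier. The barrier comes from one initial conformer. The end lies at 0.0 kcal/mol against the start, which counts as level. On the barrier the forecaster named 5.5 kcal/mol, which is 4.1 kcal/mol too low. The passage with C8 facing C4 was not computed.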